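In the reaction `C1CC1[N+:7](=[CH2:6])[O-:8].CO[C:4](C)=[CH2:1]>>CO[C@:4]1(C)[CH2:6][N:7](C2CC2)[O:8][CH2:1]1` the nitrone `[CH2:6]=[N+:7]([O-:8])C1CC1` bears a cyclopropyl group on N7 and has a bare methylene carbon, C6, at its carbon end. The alkene partner `[CH2:1]=[C:4](C)OC` has a methyl and a methoxy group on C4 and a bare methylene end at C1. The second member, `C1CC1[N+:7](=[CH2:6])[O-:8].C[C:4](C(F)(F)F)=[CH2:1]>>C[C@:4]1(C(F)(F)F)[CH2:6][N:7](C2CC2)[O:8][CH2:1]1`, keeps the nitrone and the methyl group and has a trifluoromethyl group in place of the methoxy group on C4. The varied group therefore stands directly on an atom that gains a bond. C6-C4 and O8-C1 form, C6-N7 and C4-C1 each drop to a single bond, and a ring of five atoms closes.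

From the structures one would expect the methoxy group to push density into the double bond. The forecaster reasoned, mistakenly, that C6 would then have to bond to a carbon already enriched by the donor; the methoxy group enriches the far carbon, C1, and not C4. It expected this supposed mismatch to burden the methoxy transition state, though an enriched carbon would in fact suit C6, the electrophilic end of the nitrone. The trifluoromethyl group was expected to withdraw density from C4 and leave the alkene electron-poor. The forecaster reasoned that the filled oxygen orbital of the nitrone would then meet the empty orbital of the alkene at C1. That pairing of O8 with C1 should help the path. The forecaster concluded that the trifluoromethyl member would have the lower barrier and put a figure on the gap.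

Unless something else is named, an energy here is an electronic energy at ωB97M-V/def2-TZVP on geometries from B3LYP-D3(BJ)/def2-SVP in the gas phase and a barrier is counted from the separated molecules. The blind forecast that the trifluoromethyl member would have the lower barrier holds: the barrier in electronic energy above the separated molecules at ωB97M-V/def2-TZVP//B3LYP-D3(BJ)/def2-SVP in the gas phase for the trifluoromethyl member, 11.8 kcal/mol, is lower than that for the methoxy member, 23.1 kcal/mol. As for the size of the difference, the blind forecast of 3.0 kcal/mol for the gap by which the trifluoromethyl member would lie below the other, both barriers taken in electronic energy above the separated molecules at ωB97M-V/def2-TZVP//B3LYP-D3(BJ)/def2-SVP in the gas phase, came out 8.3 kcal/mol too small. In the calculation, the barrier in electronic energy above the separated molecules at ωB97M-V/def2-TZVP//B3LYP-D3(BJ)/def2-SVP in the gas phase of the trifluoromethyl member lies 11.3 kcal/mol below that of the methoxy member.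

Both paths run through an exo transition state. Endo and exo go by the alkene's methyl group here, and not by its trifluoromethyl or ether group. The bond to ask about at the outset is the one that forms at the carbon carrying the varied group. For C6-C4, C6-C4 at the transition state of the methoxy member, 2.06 Å, is shorter than that bond at the transition state of the trifluoromethyl member, 2.15 Å. O8-C1 closes the other side of the ring. At this bond, O8-C1 at the transition state of the trifluoromethyl member, 2.03 Å, is shorter than that bond at the transition state of the methoxy member, 2.15 Å.

How far the two bonds have come is a matter of bond order, and by bond order is meant the Wiberg bond order in the IAO basis, at B3LYP-D3(BJ)/def2-SVP. On this measure, the mean share of their change in bond order that the two forming bonds have made at the transition state of the methoxy member, 42%, and that at the transition state of the trifluoromethyl member, 42%, are about the same. Within the trifluoromethyl member, O8-C1 and C6-C4 are about equally far along at the transition state of the trifluoromethyl member. For the evenness of the two bonds, the synchronicity at the transition state of the trifluoromethyl member, 0.99, is larger than that at the transition state of the methoxy member, 0.91. Seen along the path, the transition state is central in both members.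

The step ends in the five-membered ring of `CO[C@@]1(C)CON(C2CC2)C1` for the methoxy member and of `C[C@@]1(C(F)(F)F)CON(C2CC2)C1` for the trifluoromethyl member. For these two endpoints, the reaction energy in electronic energy between the separate, relaxed molecules of the two sides at ωB97M-V/def2-TZVP//B3LYP-D3(BJ)/def2-SVP in the gas phase for the trifluoromethyl member, -35.2 kcal/mol, is lower than that for the methoxy member, -27.5 kcal/mol.

Does the length of O8-C1 at the transition state go along with the barrier?

In this pair the lower barrier in electronic energy above the separated molecules at ωB97M-V/def2-TZVP//B3LYP-D3(BJ)/def2-SVP in the gas phase goes with the shorter O8-C1 distance at the transition state.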